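`CC1(O)O[C:6](C)(O)[C:8]1(C)[OH:7]`

The bonds that change lie in a ring of four atoms at the transition state: C6, C8, O7 and H7. In the reactant `CC1(O)O[C:6](C)(O)[C:8]1(C)[OH:7]` C6 and C8 are neighbours in a four-membered ring that also holds one oxygen atom and a further carbon. C8 carries a methyl group and the hydroxyl group made of O7 and H7. C6 carries a methyl group and a hydroxyl group of its own, and is joined to the ring oxygen. In the product `CC(O)(O[CH:6](C)O)[C:8](C)=[O:7]` the ring is open. C6-C8 breaks, O7-H7 breaks, C6-H7 forms, and C8-O7 rises to a double bond. The hydrogen thus passes from the oxygen on C8 to the carbon that leaves C8, and a ketone remains at C8 while C6 stays attached to the former ring oxygen.

Four questions are open. Where on the path does the transition state lie? Which of the changing bonds have come further there? How high is the barrier? Does the change take place in one stage or in several?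

Two conventions come before any number. For what is meant by how far a bond has changed, the bond orders are of Wiberg's kind, in the IAO basis. For the energies, unless something else is named, an energy here is an electronic energy at B3LYP-D3(BJ)/def2-SVP in the gas phase, and a barrier is counted from the minimum at the reactant end of the path.

The place to begin is near the reactant end, where the hydroxyl hydrogen, its distance to C6 and the ring bond are the things to look at: 7% into the stretch of the path in which the bonds change, the electronic energy at B3LYP-D3(BJ)/def2-SVP in the gas phase stands at 36.3 kcal/mol above the minimum at the reactant end of the path; C6-H7 is 2.10 Å long (bond order 0.00), O7-H7 is 0.98 Å long (0.80), C6-C8 is 1.93 Å long (0.77).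

The next thing to look for is the top of the path. In the calculation, the transition state lies at 34% of the stretch of the path in which the bonds change, and judged by how far the bond changes have come, the transition state is central. The three bonds around H7 and C6 can be compared at that place. The computed bond orders show that O7-H7 is further along than C6-H7 at the transition state. Likewise, C6-C8 is further along than C6-H7 at the transition state. The midpoint of each change can also be placed on the path. O7-H7 is half changed at 27% of the stretch of the path in which the bonds change. C6-C8 is half changed at 31% of that stretch. C6-H7 is half changed at 49% of that stretch. As for the number of stages, the path has a single stage.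

The height of the saddle point is the next question. The path itself has a 76.6 kcal/mol barrier in electronic energy above the minimum at the reactant end of the path at B3LYP-D3(BJ)/def2-SVP in the gas phase. A single-point energy on the same geometries yields a 79.8 kcal/mol barrier in electronic energy above the minimum at the reactant end of the path at ωB97M-V/def2-TZVP//B3LYP-D3(BJ)/def2-SVP in the gas phase.

What remains is the product end, where the new bond to hydrogen at C6 and the gap between the two former ring carbons are to be inspected: 96% into the stretch of the path in which the bonds change, the electronic energy at B3LYP-D3(BJ)/def2-SVP in the gas phase stands at 21.6 kcal/mol above the minimum at the reactant end of the path; C6-H7 is 1.10 Å long (bond order 0.80), O7-H7 is 2.02 Å long (0.00), C6-C8 is 2.32 Å long (0.04).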